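`Cl[C:5]#[N+:2][O-:7].CC(C)N(C)[C:3]#[N:4]`

Five atoms, C5, N2, O7, C3 and N4, make up the ring of reacting atoms at the saddle point of the reaction `Cl[C:5]#[N+:2][O-:7].CC(C)N(C)[C:3]#[N:4]>>CC(C)N(C)[c:3]1[o:7][n:2][c:5](Cl)[n:4]1`. As drawn, from left to right, this step is a 1,3-dipolar cycloaddition of a nitrile oxide to a nitrile. The nitrile oxide is `Cl[C:5]#[N+:2][O-:7]`. In it, C5 bears a chlorine atom and is joined by a triple bond to N2. N2 carries a formal positive charge and is joined by a single bond to O7, which carries a formal negative charge. The atoms C5, N2 and O7 thus form an open chain, with C5 and O7 at its two ends. The nitrile is `CC(C)N(C)[C:3]#[N:4]`, a cyanamide. Its C3 is joined by a triple bond to N4 and by a single bond to an unlabelled amine nitrogen. That amine nitrogen bears a methyl group and an isopropyl group, and it carries no formal charge. N4 is the terminal atom of the cyano group and bears no substituent. Neither starting molecule contains a ring, and each is neutral overall. As drawn, the two ends of the chain meet the two ends of the cyano group in one definite orientation. The chlorine-bearing carbon meets the terminal nitrogen, and the oxygen meets the amine-bearing carbon. Two new bonds form in this step: C5-N4 joins the nitrile oxide's carbon to the nitrile's nitrogen, and O7-C3 joins the nitrile oxide's oxygen to the nitrile's carbon. No bond breaks, and no atom leaves. C5-N2 drops from a triple bond to a ring bond, and N4-C3 drops from a triple bond to a ring bond. The product is `CC(C)N(C)[c:3]1[o:7][n:2][c:5](Cl)[n:4]1`, with a new five-membered ring of two carbons, two nitrogens and one oxygen. In this ring, C5 bears the chlorine atom, C3 bears the amine nitrogen, and N2, N4 and O7 bear no substituent. The formal charges of N2 and O7 are absent from the drawn product. B3LYP-D3(BJ)/def2-SVP for energies, geometries and harmonic frequencies alike, ideal gases at 298.15 K and 1 atm each; in this class two molecules meet at the saddle point, and barriers count from the separated molecules. From electronic to Gibbs free energy a barrier adds three changes: zero-point energy, thermal enthalpy, and entropy times minus the temperature. In electronic energy 5.2 kcal/mol, in free energy 18.6 kcal/mol: this reaction's correction comes to +13.4 kcal/mol. By itself the entropy term is +13.5 kcal/mol: two molecules that moved freely are one unit at the saddle point, and that motion is now vibration. In the 56 reactions counted for this class the median correction is +12.7 kcal/mol, four in five from +11.7 kcal/mol to +13.6 kcal/mol; here it lies inside that range. For a further reaction of the class: its electronic barrier plus 12.7 kcal/mol, margin 1.0 kcal/mol: enough in at least four of five counted reactions. Here: 17.9 kcal/mol by the sum, 18.6 kcal/mol by the calculation: 0.7 kcal/mol apart, inside the margin.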